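`C[C:2]#[N+:6][N-:8][C:3](CC#N)=[CH2:5]`

A methyl group on C2 and a cyanomethyl group on C3 are the substituents at the reacting atoms of `C[C:2]#[N+:6][N-:8][C:3](CC#N)=[CH2:5]>>C[C:2]1=[N:6][N:8]=[C:3](CC#N)[CH2:5]1`. As drawn, from left to right, this step is a 1,5-electrocyclisation of an N-vinyl nitrile imine. The reactant is an open chain of five labelled atoms, C2, N6, N8, C3 and C5 in that sequence. At one end stands C2, which carries the methyl group and a triple bond to N6. N6 bears the formal positive charge and has N8 as its other neighbour. N8 bears the formal negative charge, carries no hydrogen, and is joined by single bonds to N6 and C3. C3 holds the cyanomethyl group and a double bond to C5, and C5, at the other end of the chain, is a methylene end with two hydrogens. The cyano group stands one carbon away from C3, and the bonds within it and within the methyl group stay as drawn. Reactant and product have the same atoms. The two chain ends, C2 and C5, become bonded: C2-C5 forms, the one new bond of the step, and it closes a five-membered ring of C2, N6, N8, C3 and C5. C3-C5 drops to a single bond, and N8-C3 rises to a double bond. C2-N6, a triple bond in the reactant, is drawn as a double bond in the product. N8-N6 is drawn single on both sides. The product `C[C:2]1=[N:6][N:8]=[C:3](CC#N)[CH2:5]1` is drawn with formal charges on neither N6 nor N8, and C5 is now a ring methylene between C2 and C3. C2 still carries the methyl group, and C3 the cyanomethyl group. Geometries from B3LYP-D3(BJ)/def2-SVP; on them electronic energies in the gas phase, barriers from the reactant at its lowest located minimum. The barrier of this step: 19.1 kcal/mol at B3LYP-D3(BJ)/def2-SVP; 17.8 kcal/mol at B3LYP-D3(BJ)/def2-TZVP; the move, -1.3 kcal/mol. Among the 99 steps of its class computed alike the median move is -1.2 kcal/mol; between -1.5 kcal/mol and -0.8 kcal/mol lie eight of ten: this step lies inside that span. What to allow for on a next step of this class computed alike: 0.4 kcal/mol around the barrier at B3LYP-D3(BJ)/def2-SVP with the class's median added, as in eight of ten or more of these steps. For this step the sum is 17.9 kcal/mol and the barrier at B3LYP-D3(BJ)/def2-TZVP 17.8 kcal/mol: 0.1 kcal/mol apart, within the allowance; without the median added the miss is 1.3 kcal/mol; this step is one of the 99 steps counted.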